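What could the forecaster see? The drawn structures, the bonds that change, and the question put to it. No computed number at all. I start from the same place.

The whole reaction is `C[N-:6][N+:9]#[C:8]C(F)(F)F.FC(F)(F)[C:2]#[CH:3]>>C[n:6]1[n:9][c:8](C(F)(F)F)[c:2](C(F)(F)F)[cH:3]1`. To fix the names: partner A is `C[N-:6][N+:9]#[C:8]C(F)(F)F`, which bears N6, C8 and N9, and partner B is `[CH:3]#[C:2]C(F)(F)F`, which bears C2 and C3. In partner A the methyl group sits on N6, and the trifluoromethyl group sits on C8. N9 lies between these two atoms. In partner B the trifluoromethyl group sits on C2, and C3 carries the hydrogen atom. Two bonds form: C8-C2 and N6-C3. With N9 that makes a ring of five reacting atoms at the saddle point. The product is `Cn1cc(C(F)(F)F)c(C(F)(F)F)n1`, with the two trifluoromethyl groups on neighbouring ring carbons.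

Now the forecaster's line of thought. The forecaster reasoned that both partners were electron-poor, because each carries a trifluoromethyl group on a reacting atom. It reasoned that no clean pairing of nucleophile and electrophile would be available, so the barrier should be pushed up somewhat. The forecaster thought that closing C8-C2 would bring the two trifluoromethyl groups next to each other, and it expected them to repel. That should keep C8-C2 long at the saddle point. N6-C3 was expected to be the shorter of the two, because the forecaster pictured the hydrogen-bearing end as open. The forecaster assumed that a cycloaddition of this kind would release much energy, so the saddle point should come well before the midpoint of bond formation. The barrier itself was expected to be an intrinsically low one raised by the two penalties.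

I go to the geometry. I take the carbon-carbon contact to begin with. The optimised saddle point shows a C8-C2 distance of 2.38 Å at the transition state. On this distance, the forecast of 2.35 Å for C8-C2 is 0.03 Å shorter than the calculated value and counts as a hit. Next the contact between nitrogen and carbon. Here the structure has an N6-C3 distance of 2.42 Å. The forecast of 2.22 Å for N6-C3 is 0.20 Å shorter than the calculated value. For scale I look at the other end of the path. There the ring has a C8-C2 distance of 1.42 Å at the product end of the path and an N6-C3 distance of 1.36 Å.

How far have the bonds come? I need a convention before I answer: by bond order is meant the Wiberg bond order in the IAO basis, by charge the IAO charge, at B3LYP-D3(BJ)/def2-SVP. With that settled, the bond order of C8-C2 at the transition state, 0.19, and that of N6-C3, 0.19, are about the same. As a share of the whole change, on average the two forming bonds stand at 14% of their change in bond order at the transition state. The calculation also reports a synchronicity of 0.96 at the transition state. The bonds already present tell their part too. I find a C2-C3 bond order of 2.65 at the transition state and a C8-N9 bond order of 2.05. Where does that place the saddle point on the path? The blind forecast that the transition state would be early holds: this is an early transition state.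

Does charge move between the partners? I check the fragments: partner A has given up 0.08 e of charge at the transition state. The frontier orbitals come next, and the gap from the HOMO of partner B to the LUMO of partner A at B3LYP-D3(BJ)/def2-SVP, 7.5 eV, is larger than the gap from the HOMO of partner A to the LUMO of partner B at B3LYP-D3(BJ)/def2-SVP, 6.7 eV.

Now the energies. One convention covers them: what follows is electronic energy at ωB97M-V/def2-TZVP on geometries from B3LYP-D3(BJ)/def2-SVP in the gas phase wherever nothing else is named, with each barrier counted from the complex of the two partners. I take the ends of the path, and I get a -120.2 kcal/mol reaction energy in electronic energy between the minima at the two ends of the path at ωB97M-V/def2-TZVP//B3LYP-D3(BJ)/def2-SVP in the gas phase. What remains is the height of the saddle point. The climb comes out as a barrier of 7.9 kcal/mol in electronic energy above the complex of the two partners at ωB97M-V/def2-TZVP//B3LYP-D3(BJ)/def2-SVP in the gas phase. Set against that number, the blind forecast of 15.0 kcal/mol for the barrier in electronic energy above the complex of the two partners at ωB97M-V/def2-TZVP//B3LYP-D3(BJ)/def2-SVP in the gas phase lies 7.1 kcal/mol over the calculated value.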